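`C1CC1[N+:3](=[CH2:6])[O-:5].C[C:1]#[C:9]Br`

Start with what sits at the reacting atoms as drawn: on the nitrogen N3 a cyclopropyl group, on the carbon C6 two hydrogens, on the oxygen O5 no other group; across the triple bond, a methyl group on C1 and a bromine atom on C9. The reaction as drawn is `C1CC1[N+:3](=[CH2:6])[O-:5].C[C:1]#[C:9]Br>>C[C:1]1=[C:9](Br)[CH2:6][N:3](C2CC2)[O:5]1`. As drawn, from left to right, this step is a 1,3-dipolar cycloaddition of a nitrone to an alkyne.

The nitrone `[CH2:6]=[N+:3]([O-:5])C1CC1` has three reacting atoms in a row: C6, N3 and O5. C6 is a methylene end, double-bonded to N3. N3 carries the formal plus charge, and O5, single-bonded to N3, carries the formal minus charge. The alkyne `C[C:1]#[C:9]Br` is a neutral molecule with two reacting atoms, C1 and C9, joined by a triple bond. Its two ends differ: one carbon bears the methyl group, the other the bromine.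

Two bonds form, and they join the two ends of the nitrone's three-atom chain to the two alkyne carbons. C6-C9 is a new bond, between the methylene carbon and the carbon that holds the bromine. O5-C1 is a new bond, between the oxygen and the carbon that holds the methyl group. C6-N3 drops to a single bond. C9-C1 drops to a double bond. N3-O5 is drawn as a single bond on both sides of the arrow. The bromine stays on C9 and the methyl group on C1, and no bond of the cyclopropyl group changes.

The product `C[C:1]1=[C:9](Br)[CH2:6][N:3](C2CC2)[O:5]1` has a new five-membered ring, made of O5, N3, C6, C9 and C1. Its formal charges are gone: N3 now bears three single bonds, one of them to the cyclopropyl group, and O5 bears two.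

In this class two molecules meet at the saddle point; level, geometries and harmonic frequencies: B3LYP-D3(BJ)/def2-SVP; ideal gases, 298.15 K, 1 atm each; barriers count from the separated molecules. The Gibbs free energy of activation is the electronic barrier plus the changes in zero-point energy and thermal enthalpy, plus the entropy term, which is minus the temperature times the change in entropy. In electronic energy 8.0 kcal/mol, in free energy 20.3 kcal/mol: this reaction's correction comes to +12.3 kcal/mol. By itself the entropy term is +11.7 kcal/mol: two molecules that moved freely are one unit at the saddle point, and that motion is now vibration. Four in five of 201 counted reactions of the class show a correction from +12.0 kcal/mol to +14.2 kcal/mol, median +13.1 kcal/mol; here it lies inside that range. Among these reactions a correction of +13.1 kcal/mol brought the electronic barrier to the one in free energy, within a margin of 1.1 kcal/mol, in at least four cases in five. Here: 21.1 kcal/mol by the sum, 20.3 kcal/mol by the calculation: 0.8 kcal/mol apart, inside the margin.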